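Two molecules go in, and the groups on their reacting atoms can be read straight off the drawing: `[CH:1]#[N+:4][CH2-:8].COc1ccccc1[C:3]#[C:2]C>>COc1ccccc1[C:3]1=[C:2](C)[CH2:8][N:4]=[CH:1]1`. The step drawn here, read from left to right, is a 1,3-dipolar cycloaddition of a nitrile ylide to an alkyne.

The nitrile ylide is a chain of three atoms. C1 carries one hydrogen and a triple bond to N4, N4 holds the formal plus charge, and C8 is a methylene end with the formal minus charge. The two ends of the alkyne carry different groups. C3 carries an aromatic ring, with a methoxy group on the ring carbon next to the one bonded to C3, and C2 carries a methyl group. Two new carbon-carbon bonds form: C1-C3 joins the hydrogen-bearing end of the ylide to the aryl-bearing alkyne carbon, and C8-C2 joins the methylene end to the methyl-bearing alkyne carbon. The C3-C2 triple bond ends as a double bond. The product is a neutral five-membered ring. C3 now bears the aromatic ring and C1, C2 bears the methyl group and C8, and C1 has a double bond to N4.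

Barriers from the separated molecules, in electronic energy, in the gas phase, on geometries optimised at B3LYP-D3(BJ)/def2-SVP. Between M06-2X/def2-TZVP and ωB97M-V/def2-TZVP this step's barrier moves by -0.8 kcal/mol: from 12.4 kcal/mol to 11.6 kcal/mol. Among the 143 steps of its class computed alike the median move is -0.4 kcal/mol; between -0.7 kcal/mol and 0.0 kcal/mol lie eight of ten: this step lies under the lower end of that span. A small median move, -0.4 kcal/mol: the allowance is what to mind; for a next step of this class computed alike, add the class's median to its barrier at M06-2X/def2-TZVP and allow 0.4 kcal/mol either way for the barrier at ωB97M-V/def2-TZVP: in the class itself that held for eight of ten or more of the steps. This step's own barriers, 12.4 kcal/mol at M06-2X/def2-TZVP and 11.6 kcal/mol at ωB97M-V/def2-TZVP, differ by 0.8 kcal/mol; the class's median added gives a sum of 12.0 kcal/mol, 0.4 kcal/mol away: within the allowance; the allowance is the greater distance from the median to an end of the span, so a step past the end nearer the median may still lie within it. This step is itself among the 143 steps counted.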